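`CC(C)(C)/[CH:3]=[CH:8]/[CH:2]=[CH:5]\[CH:9]=[CH:7]/[CH:4]=[CH2:6]`

A tert-butyl group sits on C3, at one end of the chain, and the other end, C6, is a methylene end: `CC(C)(C)/[CH:3]=[CH:8]/[CH:2]=[CH:5]\[CH:9]=[CH:7]/[CH:4]=[CH2:6]>>CC(C)(C)[C@H:3]1[CH2:6]\[CH:4]=[CH:7]/[CH:9]=[CH:5]\[CH:2]=[CH:8]/1` Between these two ends run C8, C2, C5, C9, C7 and C4, each bearing one hydrogen and no other group. The four double bonds as drawn are C8-C3, C5-C2, C7-C9 and C6-C4.

Which bonds have to change? C6-C3 forms, and a ring of eight carbon atoms closes. C4-C7, C9-C5 and C2-C8 each rise to a double bond, while C6-C4, C7-C9, C5-C2 and C8-C3 each drop to a single bond. The tert-butyl group ends up on a ring atom of the new bond.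

The charges are IAO charges and the bond orders are of Wiberg's kind, in the IAO basis, at B3LYP-D3(BJ)/def2-SVP. How far has C6-C3 come at the saddle point, and where does that place it between the open chain and the ring? The optimised saddle point has C6-C3 measuring 2.33 Å at the transition state, and the finished ring has C6-C3 measuring 1.54 Å at the product end of the path. The new bond shows a C6-C3 bond order of 0.31 at the transition state, and C6-C3 stands at 28% of its change in bond order. The saddle point is early.

Has the chain moved along with the new bond? The bonds drawn double in the tetraene stand at a C6-C4 bond order of 1.53 at the transition state, a C7-C9 bond order of 1.48 and a C5-C2 bond order of 1.48. Beside the tert-butyl group comes a C8-C3 bond order of 1.49. The bonds drawn single show a C4-C7 bond order of 1.35, a C9-C5 bond order of 1.36 and a C2-C8 bond order of 1.36.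

Do the two closing ends take up charge on the way to the saddle point? The calculation places -0.26 e on C6 at the reactant end of the path and -0.26 e on C6 at the transition state. Beside them, at the carbon with the tert-butyl group, stand -0.09 e on C3 at the reactant end of the path and -0.08 e on C3 at the transition state.

As drawn, from left to right, this step is an 8 pi electrocyclic ring closure of an octatetraene. The overall barrier would be counted from the lowest conformer of the tetraene; the reactant end of the computed path is a coiled form of the chain that lies above that conformer, so the small height over that end is not the overall barrier of the reaction.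

How high is the climb? Here the level is ωB97M-V/def2-TZVP//B3LYP-D3(BJ)/def2-SVP in the gas phase, energies are told in free energy (harmonic, 1 M) and a barrier is measured from the minimum at the reactant end of the path, save where something else is named. In the calculation the step has a barrier that comes to 8.0 kcal/mol in free energy (harmonic, 1 M) above the minimum at the reactant end of the path at ωB97M-V/def2-TZVP//B3LYP-D3(BJ)/def2-SVP in the gas phase.

Does a continuum of acetonitrile alter that height? Going from the gas phase to the SMD (solvation model based on density) continuum model of acetonitrile at B3LYP-D3(BJ)/def2-SVP, in electronic energy, moves the barrier, counted from the reactant at its lowest located minimum, by 0.8 kcal/mol: the two values count as about the same.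

Where does the step end? The closed ring comes with a reaction energy that comes to -17.9 kcal/mol in free energy (harmonic, 1 M) between the minima at the two ends of the path at ωB97M-V/def2-TZVP//B3LYP-D3(BJ)/def2-SVP in the gas phase.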